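Which bonds change between the labelled atoms of `C[C:1](C#N)=[N+:5]=[N-:9].COC[CH:6]=[S:8]>>COC[C@H:6]1[N:9]=[N:5][C@@:1](C)(C#N)[S:8]1`, and how large is the barrier of this step? In `C[C:1](C#N)=[N+:5]=[N-:9]`, C1 bears a methyl group and a cyano group and is doubly bonded to N5, which carries the formal positive charge, while N9 at the end of the chain carries the formal negative charge. In `COC[CH:6]=[S:8]`, C6 bears one hydrogen and a methoxymethyl group and is doubly bonded to S8. As drawn, from left to right, this step is a 1,3-dipolar cycloaddition of a diazo compound to a thiocarbonyl group. Two bonds form: C1-S8, between the diazo carbon and the sulfur of the thiocarbonyl group, and N9-C6, between the terminal nitrogen and the thiocarbonyl carbon. C1-N5 drops to a single bond, and S8-C6 drops to a single bond. The product `COC[C@H:6]1[N:9]=[N:5][C@@:1](C)(C#N)[S:8]1` has a new five-membered ring of C1, N5, N9, C6 and S8, and the formal charges on N5 and N9 are gone. C1 now bears the methyl group, the cyano group, N5 and S8; C6 bears its hydrogen, the methoxymethyl group, N9 and S8, and both carbons are drawn as stereocentres. Geometries from B3LYP-D3(BJ)/def2-SVP; on them electronic energies in the gas phase, barriers from the separated molecules. This step's barrier is 10.1 kcal/mol at B3LYP/def2-SVP and 2.5 kcal/mol at B3LYP-D3(BJ)/def2-SVP: it moves by -7.6 kcal/mol. In its class 47 steps are computed alike, median move -8.4 kcal/mol; eight of ten of those steps lie between -9.3 kcal/mol and -6.8 kcal/mol: this step lies inside that span. The B3LYP-D3(BJ)/def2-SVP barrier of a next step computed alike is estimated from its B3LYP/def2-SVP barrier by adding the class's median, and 1.6 kcal/mol is the allowance: in eight of ten cases or more a counted step stayed within the allowance. If nothing is added, this step's barrier at B3LYP/def2-SVP is 7.6 kcal/mol off the one at B3LYP-D3(BJ)/def2-SVP; adding the median gives 1.7 kcal/mol and leaves 0.8 kcal/mol: within the allowance. This step is not among the 47 steps counted.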